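The tert-butyl member: `CC(C)(C)[C:6]1=[CH:10][C@@H:11]2[O:2][C:7](=O)[C@@:5]1(Cl)[CH:4]=[CH:3]2>>O=[C:7]=[O:2].CC(C)(C)[c:6]1[c:5](Cl)[cH:4][cH:3][cH:11][cH:10]1`

The 2-furyl member: `O=[C:7]1[O:2][C@@H:11]2[CH:3]=[CH:4][C@@:5]1(Cl)[C:6](c1ccco1)=[CH:10]2>>O=[C:7]=[O:2].Cl[c:5]1[cH:4][cH:3][cH:11][cH:10][c:6]1-c1ccco1`

Taken from left to right as drawn, the one reaction is a retro-Diels-Alder loss of carbon dioxide from the bicyclic adduct of a 2-pyrone and an alkyne and so is the other.

In the tert-butyl member and the 2-furyl member alike, the left-hand side is one bicyclic molecule and the right-hand side is two molecules: carbon dioxide and a benzene ring bearing chlorine and the varied group. On the left, C5 and C11 are the bridgeheads, with chlorine on C5 and hydrogen on C11. Three two-atom bridges join them: C6 with C10, C4 with C3, and C7 with O2. Any two of the bridges, with the bridgeheads, close a six-membered ring. C7 also carries an unlabelled carbonyl oxygen. Two bonds break, C5-C7 and C11-O2. The right-hand side has no bond between atoms that the left-hand side leaves unconnected. O2-C7 rises to a double bond in carbon dioxide. C5, C4, C3, C11, C10 and C6 make up the benzene ring. C5-C4, C5-C6, C3-C11 and C11-C10, drawn single on the left, gain double-bond character there. C4-C3 and C6-C10, the double bonds of the left-hand side, stand in that ring as well. The one group that is changed is the group on C6: tert-butyl in the tert-butyl member, 2-furyl in the 2-furyl member. On the left, C6 belongs to a bridge and is bonded to C5. On the right, it is the ring atom next to the chlorine-bearing C5. C6 is an end of neither breaking bond, but it stands next to C5, one end of C5-C7, and it is itself an end of C5-C6 and C6-C10.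

Only the medium changes; the reaction energies stay electronic and at B3LYP-D3(BJ)/def2-SVP; for both members the reaction energy is taken between the separate, relaxed molecules of the two sides, right-hand side less left-hand side; lower means more negative or less positive, and a lower member is named only where the two differ by more than 1.0 kcal/mol; the structures of reactants and products were optimised once, in the gas phase, and both media use them. In the gas phase the reaction energy of the tert-butyl member is -49.1 kcal/mol and that of the 2-furyl member -51.8 kcal/mol; the difference comes to 2.7 kcal/mol, and the lower value belongs to the 2-furyl member. In a conductor-like polarizable continuum model of toluene the tert-butyl member shows a reaction energy of -47.4 kcal/mol, the 2-furyl member one of -50.2 kcal/mol; the 2-furyl member's reaction energy is the lower of the two, by 2.8 kcal/mol. The difference, the 2-furyl member's reaction energy less the tert-butyl member's, is what a formal exchange would cost or give: the 2-furyl member's reaction forwards together with the tert-butyl member's backwards. The tert-butyl member's reaction energy shifts by +1.7 kcal/mol between the gas phase and the conductor-like model of toluene; the 2-furyl member's shifts by +1.6 kcal/mol; the difference was -2.7 kcal/mol and becomes -2.8 kcal/mol: a change of 0.1 kcal/mol. The count for this class covers 326 pairs built from 245 reactions: the median shift of a reaction energy is 1.6 kcal/mol in size, the median change of a difference 0.1 kcal/mol; eight in ten differences change by 0.3 kcal/mol or less; a lower member is named in the gas phase in 247 pairs; in the conductor-like model of toluene that member stays lower in 239, gives way in none, and the call is too close in 8; that count includes this pair. For one more pair from the class, take the difference as it stands in the gas phase and use that value in the conductor-like model of toluene: eight pairs out of ten stay within 0.3 kcal/mol; of the 247 ranked pairs the ranking survives in 239; single reaction energies are shifted at least twice as much, 1.6 kcal/mol against 0.1 kcal/mol in the median; what is measured is the change of medium, not the error of the continuum model. For this pair the rule is off by 0.1 kcal/mol, a miss within the 0.3 kcal/mol that covers eight pairs in ten; the 2-furyl member stays the lower member, in the gas phase and in the conductor-like model of toluene.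

How often such an estimate holds was counted on some computed cases of the class; for further cases it may hold less often.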